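`CCC[N:2]([C:8](C)=O)/[C:1](C)=[N:9]/CC`

C8-N9 to make, C8-N2 to break: `CCC[N:2]([C:8](C)=O)/[C:1](C)=[N:9]/CC>>CCC/[N:2]=[C:1](\C)[N:9](CC)[C:8](C)=O`. As drawn, from left to right, this step is a 1,3-shift of an acyl group between the two nitrogens of an amidine. In the reactant, C8 is the carbonyl carbon of an acetyl group: it carries a methyl group and a doubly bonded oxygen, and its third bond runs to N2. N2 also bears a propyl group and is joined by a single bond to C1. C1 is the amidine carbon: it bears a methyl group and is tied by a double bond to N9, and N9 carries an ethyl group. For the chemist drawing this on a notepad, the acetyl group has to cross from one nitrogen to the other, with C1 lying between them. In the product, `CCC/[N:2]=[C:1](\C)[N:9](CC)[C:8](C)=O`, the new C8-N9 bond puts the acetyl group on N9, which now bears acetyl, ethyl and C1 through single bonds. C1-N9 drops to a single bond, N2-C1 rises to a double bond, and N2 bears the propyl group and that double bond. Geometries from B3LYP-D3(BJ)/def2-SVP; on them electronic energies in the gas phase, barriers from the reactant at its lowest located minimum. From M06-2X/def2-TZVP to ωB97M-V/def2-TZVP this step's barrier goes from 32.7 kcal/mol to 30.6 kcal/mol: by -2.1 kcal/mol. The median move among 86 steps of its class computed alike is -1.8 kcal/mol; eight of ten moves range from -2.2 kcal/mol to -1.4 kcal/mol: this step lies inside that span. For a next step computed alike expect the barrier at ωB97M-V/def2-TZVP within 0.4 kcal/mol of its barrier at M06-2X/def2-TZVP plus the class's median: no fewer than eight of ten counted steps lay within the allowance. By themselves this step's two barriers differ by 2.1 kcal/mol; once the median is added the distance is 0.3 kcal/mol (the sum: 30.9 kcal/mol): within the allowance. This step is itself among the 86 steps counted.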